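Look at the groups around the reacting atoms in this step: `CC1(N)[CH2:5][CH:3]1[OH:7].[CH2:4]=[CH2:2]>>CC(N)([CH2:5][CH2:2][CH3:4])[CH:3]=[O:7]`. A class means here the same pattern of bonds that form, break or change their order, between the same elements; its members are steps of two public data sets, computed anew. So what sits where? The first reactant, `CC1(N)[CH2:5][CH:3]1[OH:7]`, is a three-membered carbon ring. C3 carries a hydroxyl group, O7 with its hydrogen H7, and one hydrogen of its own. C5 is the ring's methylene carbon, with two hydrogens. The third ring atom has no label: it is bonded to both C3 and C5, and it bears a methyl group and an amino group. The second reactant, `[CH2:4]=[CH2:2]`, is ethene: C2 and C4 are joined by a double bond, and each of them carries two hydrogens and no other group.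

Which bonds change? In the ring, C5-C3 breaks, and on the oxygen, O7-H7 breaks. Two new bonds form: C5-C2 joins the ring methylene to ethene, and C4-H7 places the hydroxyl hydrogen on the other ethene carbon. C3-O7 rises to a double bond, and C2-C4 drops to a single bond. All of this happens in the same step. What do the reacting atoms make at the saddle point? H7, O7, C3, C5, C2 and C4 form a ring of six atoms there.

And the product, `[CH3:4][CH2:2][CH2:5]C(C)(N)[CH:3]=[O:7]`? It is an open chain with an aldehyde group at C3 and a propyl chain running through C5, C2 and C4, where C4 is now a methyl end holding the former H7. The unlabelled carbon bears both of these beside its methyl and amino groups.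

Geometries from B3LYP-D3(BJ)/def2-SVP; on them electronic energies in the gas phase, barriers from the separated molecules. From B3LYP/def2-SVP to B3LYP-D3(BJ)/def2-SVP this step's barrier goes from 43.4 kcal/mol to 38.4 kcal/mol: by -5.0 kcal/mol. Of its class 68 steps are computed alike: for them that move has a median of -6.6 kcal/mol, and eight of ten lie between -8.1 kcal/mol and -5.6 kcal/mol: this step lies over the upper end of that span. A next step of this class computed alike: its barrier at B3LYP/def2-SVP plus the class's median, give or take 1.5 kcal/mol, is what to expect at B3LYP-D3(BJ)/def2-SVP: it held in eight of ten or more of these steps. On this step itself 43.4 kcal/mol with the median added gives 36.8 kcal/mol, 1.6 kcal/mol from the 38.4 kcal/mol at B3LYP-D3(BJ)/def2-SVP: outside that allowance; without the median added the miss is 5.0 kcal/mol; this step is one of the 68 steps counted.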